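Note to self: start from the drawing and the groups at the reacting atoms: `C[N:2]=[N+:3]=[N-:9].COC(=O)[C:6](CO)=[CH2:1]>>COC(=O)[C@:6]1(CO)[N:9]=[N:3][N:2](C)[CH2:1]1`. As drawn, from left to right, this step is a 1,3-dipolar cycloaddition of an azide to an alkene.

The azide is the left-hand molecule. Its chain of three nitrogens runs N2, N3, N9. N2 carries a methyl group, N3 is drawn with a formal plus charge, and N9, the terminal nitrogen, is drawn with a formal minus charge and bears nothing else. The alkene is the right-hand molecule, and its double bond joins C1 and C6. C1 is a methylene end with two hydrogens and no other group. C6 holds both substituents: a methyl ester group, attached through its carbonyl carbon, and a hydroxymethyl group.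

As drawn, the pairing is this: N2, with the methyl group, bonds to the unsubstituted C1, and the terminal N9 bonds to the substituted C6. Two bonds form: N2-C1 forms, and N9-C6 forms. N2-N3 drops to a single bond, and C1-C6 drops to a single bond. No bond breaks, and neither molecule loses an atom. At the saddle point the reacting atoms C1, C6, N9, N3 and N2 form a ring of five atoms.

The product's new feature is a ring of five atoms, three nitrogens and two carbons, and the formal charges on N3 and N9 are gone. C6 now has four non-hydrogen neighbours and is drawn with a defined configuration. N2 bears the methyl group as a ring atom.

Counted from the separated molecules; in this class two molecules meet at the saddle point; all at B3LYP-D3(BJ)/def2-SVP, geometries and harmonic frequencies too, as ideal gases at 298.15 K and 1 atm each. From electronic to Gibbs free energy a barrier adds three changes: zero-point energy, thermal enthalpy, and entropy times minus the temperature. 10.7 kcal/mol in electronic energy, 24.6 kcal/mol in free energy: a correction of +13.9 kcal/mol. By itself the entropy term is +13.5 kcal/mol: two molecules that moved freely are one unit at the saddle point, and that motion is now vibration. Four in five of 470 counted reactions of the class show a correction from +12.9 kcal/mol to +15.1 kcal/mol, median +13.9 kcal/mol; here it lies inside that range. For a further reaction of the class: its electronic barrier plus 13.9 kcal/mol, margin 1.2 kcal/mol: enough in at least four of five counted reactions. 10.7 kcal/mol plus 13.9 kcal/mol makes 24.6 kcal/mol; computed: 24.6 kcal/mol; the gap, 0.0 kcal/mol, lies inside the margin.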